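Bonds to make and break in `CN(C)C(=O)[C@@:7](C)([O:8][C:4](C)=[O:5])[CH3:9]>>C[C:4]([OH:5])=[O:8].CN(C)C(=O)[C:7](C)=[CH2:9]`: H9-O5 forms, H9-C9 and C7-O8 break.

The step drawn here, read from left to right, is an ester pyrolysis (syn elimination of an acid from a carboxylic or carbonic ester).

Left side, one molecule: `C[C:4](=[O:5])[O:8][C:7](C)([CH3:9])C(=O)N(C)C`, an acetate ester. O8 is the ester oxygen joining C4, the acyl carbon, to C7; O5 is the carbonyl oxygen on C4, and a methyl group completes C4. C7 has four partners: O8, C9, a second methyl group and the carbonyl carbon of the dimethylamide group. C9 starts as a methyl carbon, and H9 is one of its three hydrogens.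

Right side, two molecules: acetic acid, `C[C:4](=[O:8])[OH:5]`, and the unsaturated amide `[CH2:9]=[C:7](C)C(=O)N(C)C`. H9 passes from C9 to O5, which becomes the hydroxyl oxygen of the acid, and C4-O5 drops to a single bond. O8, now free of C7, is the carbonyl oxygen of the acid: O8-C4 rises to a double bond. C9-C7 rises to a double bond too, with C9 as a methylene end carrying two hydrogens. The dimethylamide group now stands on an alkene carbon, C7. At the transition state the reacting atoms H9, C9, C7, O8, C4 and O5 form a ring of six atoms.

One set of geometries, optimised at B3LYP-D3(BJ)/def2-SVP, serves both levels; the energies are electronic, in the gas phase; a reaction energy is the difference between the separate, relaxed molecules of the two sides. This step's reaction energy reads 19.3 kcal/mol at B3LYP-D3(BJ)/def2-SVP and 12.6 kcal/mol at B3LYP-D3(BJ)/def2-TZVP: the reaction energy shifts by -6.7 kcal/mol. Over 220 counted steps of this class, the shift has its median at -5.3 kcal/mol; -6.3 kcal/mol to -4.7 kcal/mol holds eight of ten; this step, one of those counted, lies under that span. For a further step in this class, the estimate of the reaction energy at B3LYP-D3(BJ)/def2-TZVP is the value at B3LYP-D3(BJ)/def2-SVP less 5.3 kcal/mol; the margin is 1.0 kcal/mol, that span's farthest reach from its median; it is the shift's spread that the margin measures: how near either level comes to the true value is another matter. On this step: 19.3 kcal/mol less 5.3 kcal/mol gives 14.0 kcal/mol; at B3LYP-D3(BJ)/def2-TZVP the calculation gives 12.6 kcal/mol, a gap of 1.4 kcal/mol, outside the margin.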